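What number should I give when someone asks me for the barrier of this step?

Let us begin with the bonds that have to be made and broken, and read them off the reaction as drawn: `Clc1cccc([N+:1]([BH3-:4])=[CH2:9])c1>>Clc1cccc([N:1]([BH2:4])[CH3:9])c1`. H4-C9 forms and B4-H4 breaks, which carries H4 from B4 over to C9. C9-N1 drops to a single bond in the same step. Now look at both ends with care. On the left, N1 bears the chlorinated aryl ring, B4 and C9, and it carries a formal positive charge, with the formal negative charge on B4. C9 is a methylene end with two hydrogens, and B4 holds three. On the right, both formal charges are gone, C9 is a methyl group, and B4 keeps two hydrogens.

As drawn, from left to right, this step is a hydride shift from boron to carbon in the Lewis adduct of a borane and an imine. The step starts from the Lewis adduct of the borane and the imine, and the B-N bond stays; the saddle point and the path are computed here for that adduct alone, in the gas phase.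

So we have one saddle point between two defined ends. How high does it stand over the left-hand structure? Does that height change when the kind of energy changes? And where does the path finish? Let us take these in turn.

What follows is electronic energy at ωB97M-V/def2-TZVP on geometries from B3LYP-D3(BJ)/def2-SVP in the gas phase, with each barrier counted from the reactant at its lowest located minimum, wherever nothing else is named. With that convention, the step faces a barrier that comes to 26.3 kcal/mol in electronic energy above the reactant at its lowest located minimum at ωB97M-V/def2-TZVP//B3LYP-D3(BJ)/def2-SVP in the gas phase.

Now walk from one kind of energy to the next, keeping your eye on the same saddle point. Zero-point energy is the first stop, where the calculation has a barrier that comes to 24.9 kcal/mol in electronic energy with zero-point energy above the reactant at its lowest located minimum at ωB97M-V/def2-TZVP//B3LYP-D3(BJ)/def2-SVP in the gas phase. Enthalpy is the second stop, with a barrier that comes to 24.7 kcal/mol in enthalpy above the reactant at its lowest located minimum at ωB97M-V/def2-TZVP//B3LYP-D3(BJ)/def2-SVP in the gas phase. The third stop is free energy, where we meet a barrier that comes to 25.1 kcal/mol in free energy (harmonic, 1 atm) above the reactant at its lowest located minimum at ωB97M-V/def2-TZVP//B3LYP-D3(BJ)/def2-SVP in the gas phase. Your fourth stop concerns the low modes, and the step there carries a barrier that comes to 25.0 kcal/mol in free energy (low modes after Grimme, 1 atm) above the reactant at its lowest located minimum at ωB97M-V/def2-TZVP//B3LYP-D3(BJ)/def2-SVP in the gas phase.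

One choice remains. The standard state of a free energy is the reference concentration assigned to each species, a fixed molarity for a dissolved substance. Taken on that footing, the harmonic treatment yields a barrier that comes to 25.1 kcal/mol in free energy (harmonic, 1 M) above the reactant at its lowest located minimum at ωB97M-V/def2-TZVP//B3LYP-D3(BJ)/def2-SVP in the gas phase. The treatment after Grimme yields a barrier that comes to 25.0 kcal/mol in free energy (low modes after Grimme, 1 M) above the reactant at its lowest located minimum at ωB97M-V/def2-TZVP//B3LYP-D3(BJ)/def2-SVP in the gas phase.

Each of these is a correct answer to your question, provided its kind of energy goes with it.

Finally, where does the step lead? The path has a -32.8 kcal/mol reaction energy in electronic energy between the minima at the two ends of the path at B3LYP-D3(BJ)/def2-SVP in the gas phase. The step has a -33.0 kcal/mol reaction energy in electronic energy between the minima at the two ends of the path at ωB97M-V/def2-TZVP//B3LYP-D3(BJ)/def2-SVP in the gas phase.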